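On the left of `C1CC1[C:8]1=[CH:9][C@@H:5]([SiH3:2])[CH:4]=[CH:7]1>>C1CC1[C:8]1=[CH:7][C@H:4]([SiH3:2])[CH:5]=[CH:9]1`, a five-membered ring of carbon atoms carries two groups: a silyl group on C5 and a cyclopropyl group on C8. The ring is a cyclopentadiene. C5 is the one ring carbon with no double bond; it holds Si2 and one hydrogen, and its ring neighbours are C4 and C9. C8 has C7 and C9 as its ring neighbours. One double bond joins C8 to C9, and a second joins C4 to C7.

Where does the silyl group stand on the right? It stands on C4, the other ring neighbour of C5. So Si2-C4 forms and Si2-C5 breaks, while C4 and C5 stay bonded to each other. The silicon crosses one ring bond, and the hydrogens on C4 and C5 stay where they are.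

What becomes of the two double bonds? On the right, a double bond joins C5 to C9, another joins C7 to C8, and C4 is the ring carbon with no double bond. So C5-C9 rises to a double bond, C7-C8 rises to a double bond, C4-C7 drops to a single bond and C8-C9 drops to a single bond. The cyclopropyl group stays on C8 throughout.

How do the two sides relate once the labels are gone? Written plain, they are `[SiH3][C@H]1C=CC(C2CC2)=C1` and `[SiH3][C@@H]1C=CC(C2CC2)=C1`, with the same atoms in the same order and opposite stereo marks at the carbon that bears silicon. The two structures are mirror images of each other, and the shift turns one into the other.

How high is the barrier to this shift?

Energies are electronic, at B3LYP-D3(BJ)/def2-SVP; the barrier is counted from the minimum at the reactant end of the path; each number in a solvent rests on single points at the gas-phase geometries and is set against the gas phase; 0.5 kcal/mol or less counts as about the same. In the calculation, the passage of Si2 from C5 to C4 carries a barrier of 14.9 kcal/mol in the gas phase.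

In acetonitrile the conductor-like model lowers the barrier by 0.2 kcal/mol and SMD lowers it by 0.2 kcal/mol: both count as about the same as in the gas phase. In toluene the conductor-like model lowers the barrier by 0.1 kcal/mol and SMD leaves it unchanged to the tenth of a kcal/mol: both count as about the same as in the gas phase. Between the two solvents in the conductor-like model the barrier differs by 0.1 kcal/mol, which counts as about the same.

The charges are IAO charges. The labelled atoms are Si2 of the silyl group and the ring carbons C4, C5, C7, C8 and C9, and at them Si2-C4 forms, Si2-C5 breaks, C5-C9 and C7-C8 rise to double bonds, and C4-C7 and C8-C9 drop to single bonds. At the transition state the labelled atoms bear about as much charge, signs aside, as at the reactant end of the path. Take 100 steps computed alike whose labelled atoms bear about as much charge, signs aside, at the transition state: acetonitrile in the conductor-like model lowers the barrier in 51 of them, leaves it about the same in 33 and raises it in 16; this step is among the 33 with about the same barrier; in SMD acetonitrile leaves this step's barrier about the same.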